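Take the bonds in `c1cc([C:5]2(c3ccoc3)[N:2]=[N:3][CH2:4][S:1]2)co1>>c1cc([C-:5](c2ccoc2)[S+:1]=[CH2:4])co1.[N:2]#[N:3]`: which have to break? C4-N3 and N2-C5 are the two, and both belong to the ring on the left.

The step drawn here, read from left to right, is a loss of dinitrogen from a 2,5-dihydro-1,3,4-thiadiazole to a reactive thiocarbonyl ylide, which goes on to a thiirane in the Barton-Kellogg olefination.

What is the reactant? It is a neutral five-membered ring that holds one sulfur atom, two nitrogen atoms and two carbon atoms. Walk round it once: S1 is bonded to C5 and to C4, C5 to N2, N2 to N3 by a double bond, and N3 to C4. What sits at C5? Two furan rings, each joined through a carbon that is not next to the ring oxygen, and C5 carries no hydrogen. And at C4? Two hydrogens, which make C4 a methylene group.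

What stands on the right? Two molecules, and neither holds the five-membered ring. N2 and N3 make up dinitrogen, where N3-N2 is drawn as a triple bond. The other product is an open chain with S1 between C4 and C5, and C4 is a methylene end. Is any pair of atoms newly joined? None is; what you find new is a third bond between N3 and N2 and a second bond between C4 and S1. S1 carries a formal positive charge and C5 a formal negative one, and the molecule as a whole is neutral.

The geometries come from B3LYP-D3(BJ)/def2-SVP and stay the same at both levels; reaction energies are differences between the separate, relaxed molecules of the two sides; the energies are electronic, in the gas phase.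

For this step the calculation gives a reaction energy of -2.7 kcal/mol at M06-2X/def2-TZVP and of 0.8 kcal/mol at ωB97M-V/def2-TZVP; that is a shift of +3.5 kcal/mol; so the reaction energy changes sign with the level.

Over 31 counted steps of this class, the same change of level shifts the reaction energy by +3.5 kcal/mol in the median, by +2.2 kcal/mol to +4.1 kcal/mol in eight of ten; among those counted, this step lies inside that span.

For a further step in this class, the reaction energy at ωB97M-V/def2-TZVP is estimated as the one at M06-2X/def2-TZVP plus 3.5 kcal/mol, allowing 1.3 kcal/mol (how far the span above reaches from its median); that margin is on the change of level alone.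

On this step -2.7 kcal/mol plus 3.5 kcal/mol gives 0.8 kcal/mol, which is the value computed at ωB97M-V/def2-TZVP to the tenth.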